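Start from the bonds to make and break, named by the atom labels in the reaction as drawn: `COc1ccc([C:1]#[N+:7][CH2-:3])cc1.CO[CH:4]=[CH2:2]>>COc1ccc([C:1]2=[N:7][CH2:3][CH2:2][C@@H:4]2OC)cc1`. As drawn, from left to right, this step is a 1,3-dipolar cycloaddition of a nitrile ylide to an alkene.

On the left stands the ylide `[CH2-:3][N+:7]#[C:1]c1ccc(OC)cc1`. Its C1 carries a para-methoxyphenyl ring and is triply bonded to N7, which bears the formal plus charge. N7 also holds C3, a methylene end with the formal minus charge. The partner is `[CH2:2]=[CH:4]OC`, a methyl vinyl ether: C4 carries the methoxy group and one hydrogen, C2 is the terminal methylene carbon, and a double bond joins the two. On the right stands a single molecule, `COc1ccc(C2=NCC[C@@H]2OC)cc1`, with no formal charges.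

Two bonds are new on the product side. C1-C4 forms, joining the aryl-bearing carbon of the ylide to the oxygen-bearing carbon of the ether. C3-C2 forms, joining the two methylene carbons. No link between two atoms is gone outright, and no atom leaves. C4-C2 drops to a single bond. The triple bond between carbon and nitrogen in the ylide is drawn as a double bond in the product.

The product contains a five-membered ring of four carbons and one nitrogen, a cyclic imine. C4 is a stereocentre in the product, drawn with one configuration, and has C1, C2, the methoxy group and a hydrogen around it.

The geometries come from B3LYP-D3(BJ)/def2-SVP and stay the same at both levels; by reaction energy is meant the difference between the separate, relaxed molecules of the two sides; all energies are electronic energies in the gas phase. At B3LYP-D3(BJ)/def2-SVP this step's reaction energy is -66.5 kcal/mol; at B3LYP-D3(BJ)/def2-TZVP it is -61.2 kcal/mol; that is a shift of +5.3 kcal/mol. Over 262 counted steps of this class, the shift has a median of +4.9 kcal/mol, eight of ten from +4.1 kcal/mol to +5.8 kcal/mol; this step is among those counted and lies inside that span. For a further step of this class, add 4.9 kcal/mol to the value at B3LYP-D3(BJ)/def2-SVP, and the result estimates its reaction energy at B3LYP-D3(BJ)/def2-TZVP, usually to within 0.9 kcal/mol, as far as that span reaches from the median; the margin is on the shift between the two levels alone, not on how accurate either level is. This step by the rule: -66.5 kcal/mol plus 4.9 kcal/mol comes to -61.6 kcal/mol; the value computed at B3LYP-D3(BJ)/def2-TZVP is -61.2 kcal/mol; 0.4 kcal/mol apart, inside the margin.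

How often such an estimate holds was counted on some computed cases of the class; for further cases it may hold less often.

This step's reaction energy is better taken from ωB97M-V/def2-TZVP, which on the same geometries gives -72.6 kcal/mol.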